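Which groups sit on the reacting atoms? The ketene `O=[C:1]=[CH:4]C(F)(F)F` has C1 at its centre: C1 bears the oxygen and is double-bonded to C4, and C4 bears the trifluoromethyl group and one hydrogen. In the alkene `CCO[CH:7]=[CH2:2]`, C7 bears the ethoxy group and one hydrogen, and C2 is a methylene end.

How do the two molecules meet? The step as drawn is `O=[C:1]=[CH:4]C(F)(F)F.CCO[CH:7]=[CH2:2]>>CCO[C@H:7]1[C@H:4](C(F)(F)F)[C:1](=O)[CH2:2]1`.

As drawn, from left to right, this step is a [2+2] cycloaddition of a ketene with an alkene to a cyclobutanone.

Which bonds change, and between which atoms? Two bonds form. C4-C7 forms, linking the carbon with the trifluoromethyl group to the carbon with the ethoxy group. C1-C2 forms, linking the ketene carbon to the methylene end. C4-C1 drops to a single bond, and C2-C7 drops to a single bond.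

What is new in the product? `CCO[C@H:7]1[C@H:4](C(F)(F)F)[C:1](=O)[CH2:2]1` has a four-membered ring of C1, C4, C7 and C2. C1 is now a ring carbonyl carbon, and C4 and C7 are drawn as stereocentres.

The geometries come from B3LYP-D3(BJ)/def2-SVP; the barriers, electronic energies in the gas phase, count from the separated molecules.

From B3LYP-D3(BJ)/def2-SVP to ωB97M-V/def2-TZVP this step's barrier goes from 11.0 kcal/mol to 16.7 kcal/mol: by +5.7 kcal/mol.

The median move among 80 steps of its class computed alike is +5.5 kcal/mol; eight of ten moves range from +4.7 kcal/mol to +6.8 kcal/mol: this step lies inside that span.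

For a next step computed alike, put the ωB97M-V/def2-TZVP barrier at the B3LYP-D3(BJ)/def2-SVP barrier plus the class's median, allowance 1.3 kcal/mol: no fewer than eight of ten counted steps lay within the allowance.

Left as it stands, this step's 11.0 kcal/mol at B3LYP-D3(BJ)/def2-SVP lies 5.7 kcal/mol from its barrier at ωB97M-V/def2-TZVP; the class's median added gives a sum of 16.5 kcal/mol, 0.2 kcal/mol away: within the allowance.

This step belongs to the 80 steps counted.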